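Looking at `O=c1o[cH:6][cH:7][cH:9][cH:8]1.CN(C)C(=O)[C:5](C)=[CH2:3]>>CN(C)C(=O)[C@:5]1(C)[C@H:8]2C(=O)O[C@H:6]([CH:7]=[CH:9]2)[CH2:3]1`, the forecaster thought the six-membered ring would make a poor four-carbon partner for the alkene. As drawn, from left to right, this step is a Diels-Alder reaction of a 2-pyrone with an alkene. Partner A is `O=c1[cH:8][cH:9][cH:7][cH:6]o1`, which bears C6, C7, C8 and C9, and partner B is `[CH2:3]=[C:5](C)C(=O)N(C)C`, which bears C3 and C5.

First, what the drawing gives. The ring holds five carbons and one oxygen, and its carbonyl carbon is bonded to the ring oxygen and to C8. C6 carries one hydrogen and the ring oxygen, and C8 carries one hydrogen. On the other molecule, C3 is a methylene end, while C5 bears a methyl group and the dimethylamide group. Two bonds form, C8-C5 and C6-C3. C5-C3 drops to a single bond, C9-C7 rises to a double bond, and C8-C9 and C7-C6 drop to single bonds.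

Now the forecast. The forecaster reasoned that the ring would have to give up some delocalization. It also thought the ring carbonyl would draw density away from the four-carbon stretch. The forecaster judged the tertiary amide a weak acceptor, and it assumed the methyl group on C5 would donate density. The electronic match with the alkene should then be weak. The forecaster concluded that these features would push the barrier up.

For the two new bonds, the forecaster reasoned from the substituents. C3 is unsubstituted and C6 has only hydrogen and the ring oxygen, so C6-C3 should form with little hindrance and be the shorter bond. The forecaster thought the full substitution at C5 and the carbonyl next to C8 would keep C8-C5 considerably longer. It argued that the amide could stabilize developing charge at C5, and that this would suit a shorter bond at the remote carbon. The forecaster pictured one new bond well along and the other barely begun, and it concluded that the transition state would be central overall.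

Now the calculation, beginning with the orbitals. Among the frontier orbitals, the gap from the HOMO of partner B to the LUMO of partner A at B3LYP-D3(BJ)/def2-SVP, 4.7 eV, is smaller than the gap from the HOMO of partner A to the LUMO of partner B at B3LYP-D3(BJ)/def2-SVP, 6.2 eV.

Next the geometry of the saddle point, one new bond at a time. The optimised structure has a C6-C3 distance of 2.11 Å at the transition state. The forecast of 2.15 Å for C6-C3 came out 0.04 Å too long, which counts as a hit. The other new bond comes with a C8-C5 distance of 2.33 Å. The forecast of 2.50 Å for C8-C5 came out 0.17 Å too long. For scale, the path ends with a C8-C5 distance of 1.58 Å at the product end of the path and a C6-C3 distance of 1.54 Å.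

Then the height of the climb. Barriers are counted from the complex of the two partners; unless something else is named they are given in electronic energy, in the gas phase, at ωB97M-V/def2-TZVP//B3LYP-D3(BJ)/def2-SVP. With the saddle point and the minima on both sides kept as optimised at B3LYP-D3(BJ)/def2-SVP, the barrier in electronic energy above the complex of the two partners in the gas phase comes to 28.1 kcal/mol at B3LYP-D3(BJ)/def2-SVP, 30.8 kcal/mol at B3LYP-D3(BJ)/def2-TZVP, 29.0 kcal/mol at M06-2X/6-311+G(d,p), 32.3 kcal/mol at ωB97X-D/6-311+G(d,p) and 30.7 kcal/mol at ωB97M-V/def2-TZVP. The blind forecast of 27.0 kcal/mol for the barrier in electronic energy above the complex of the two partners at ωB97M-V/def2-TZVP//B3LYP-D3(BJ)/def2-SVP in the gas phase came out 3.7 kcal/mol too low. The step as a whole comes with a -21.7 kcal/mol reaction energy in electronic energy between the minima at the two ends of the path at ωB97M-V/def2-TZVP//B3LYP-D3(BJ)/def2-SVP in the gas phase.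

Last, the character of the saddle point. Bond orders are Wiberg bond orders in the IAO basis and charges are IAO charges, at B3LYP-D3(BJ)/def2-SVP. The two new bonds stand at a bond order of 0.32 for C8-C5 at the transition state and a bond order of 0.43 for C6-C3. The alkene of partner B has a bond order of 1.45 for C5-C3. The ring has a bond order of 1.49 for C9-C7, a bond order of 1.37 for C8-C9 and a bond order of 1.32 for C7-C6. The structure carries a net charge of 0.00 e on partner A at the transition state and a net charge of 0.00 e on partner B at the transition state. Along the path the bonds change in one stage. Measured along the way, C8-C5 stands at 35% of its change in bond order at the transition state, and C6-C3 stands at 44% of its change in bond order. Averaging the pair, the two forming bonds have made 39% of their change in bond order on average. The blind forecast that the transition state would be central does not hold: this is an early transition state.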